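A: On seeing `c12c(cc(OC)c(OC)c2)c(NC(=O)OCC=C)[c:8](nc1C)[O-:2].Fc1ccc([CH2:3][Br:5])cc1>>C(Nc1c2cc(c(cc2c(n[c:8]1[O:2][CH2:3]c1ccc(F)cc1)C)OC)OC)(=O)OCC=C.[Br-:5]` the forecaster thought of a direct attack from the back, with O2 going in at C3 and bromide leaving in one act.

B: What is the class of the step?

A: The drawing shows a displacement of halide from an alkyl halide by an aryloxide.

B: What can be read off the drawing?

A: O2 carries the formal negative charge and is bonded to C8, a ring carbon next to the ring nitrogen. C3 is the methylene carbon between Br5 and the fluorinated ring. O2-C3 forms and C3-Br5 breaks.

B: How eager did the forecaster think O2 would be?

A: The forecaster reasoned that the charge on O2 would spread into the ring nitrogen and the fused ring system. It also expected the neighbouring carbamate group to reach toward O2 with its hydrogen. Both effects should make the oxygen a softer and less eager attacker, and they should raise the barrier.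

B: And on the side of the bromide?

A: The forecaster thought the benzylic ring would ease the transition state through overlap with the p-type orbital at C3. It judged bromide a good leaving group. The forecaster concluded with a single figure for the barrier.

B: What did it picture for the geometry?

A: The forecaster argued that a localized bromide and a strong ether bond should replace a weaker carbon-bromine bond. It inferred that the step would release energy and that the transition state would be somewhat early to central. It expected C3-Br5 to be clearly stretched and O2-C3 to remain long.

B: Now the calculation. What stands behind its numbers?

A: Behind energies and geometries stands a neural network potential, OrbMol v2. Values are gas-phase free energy (298 K and 1 atm, Grimme's treatment of low modes), counted from the two partners' complex, unless noted.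

B: What is the barrier?

A: The computation returns a barrier of 13.0 kcal/mol; the blind forecast of 11.0 kcal/mol for the barrier turned out 2.0 kcal/mol too low. The path was followed from one starting conformer.

B: How far have the bonds changed at the transition state?

A: Charges and Wiberg bond orders are from GFN2-xTB. The optimised structure shows O2-C3 with a bond order of 0.27 at the saddle, C3-Br5 with a bond order of 0.49 and C8-O2 with a bond order of 1.32.

B: What angle do the attacking and departing atoms make at C3?

A: The computed geometry shows O2-C3-Br5 at 167° at the transition state.

B: Now the lengths. What about the bond to bromine?

A: On that side the computation finds C3-Br5 of length 1.99 Å at the path's reactant end. Next comes C3-Br5 measuring 2.46 Å at the saddle point, and the guess of 2.33 Å for C3-Br5 came out 0.13 Å too short.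

B: And the bond to oxygen?

A: Here the computed structures show O2-C3 of length 1.45 Å at the product end. Beside it stands O2-C3 measuring 2.07 Å at the transition state. The guess of 2.03 Å for O2-C3 came out 0.04 Å too short. The potential was built to copy ωB97M-V with def2-TZVPD.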